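Bromo member: `Br[c:3]1[cH:2][cH:8]o[cH:1]1.COC(=O)[C:6](Br)=[CH2:5]>>COC(=O)[C@@:6]1(Br)[C@H:8]2O[C@H:1]([C:3](Br)=[CH:2]2)[CH2:5]1`

Fluoro member: `Br[c:3]1[cH:2][cH:8]o[cH:1]1.COC(=O)[C:6](F)=[CH2:5]>>COC(=O)[C@:6]1(F)[C@@H:8]2O[C@@H:1]([C:3](Br)=[CH:2]2)[CH2:5]1`

The two reactions shown share their class: either one, taken from left to right as drawn, is a Diels-Alder reaction.

One change separates the two structures: C6 carries a bromine atom in the bromo member and a fluorine atom in the fluoro member. The left-hand side of each reaction holds two molecules. One is a furan with a bromine atom on C3; its ring runs through C1, C3, C2, C8 and the ring oxygen. The other is an alkene with the double bond C6-C5, in which C5 is a methylene end and C6 also bears the methyl ester group. The right-hand side holds one bicyclic molecule: a six-membered carbon ring of C1, C3, C2, C8, C6 and C5, bridged by the oxygen between C1 and C8. It has two bonds that the left-hand side lacks, C8-C6 and C1-C5. C6-C5 drops to a single bond, as do C8-C2 and C3-C1, and C2-C3 rises to a double bond. The changed group stands directly on an atom whose bonds change, on both sides of the reaction. On the left, C6 is an alkene carbon; on the right, C6 is a ring carbon bonded to C8 and C5.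

A difference of 1.0 kcal/mol or less is too close to call; above that, the lower reaction energy is the more negative or less positive one; only the level changes; the reaction energies stay electronic and in the gas phase; at neither level is a structure relaxed again: reactants and products stand as optimised at B3LYP-D3(BJ)/def2-SVP; one definition serves both members: right-hand side less left-hand side, taken between the separate, relaxed molecules of the two sides.

At B3LYP-D3(BJ)/def2-SVP the reaction energy of the bromo member is -14.3 kcal/mol and that of the fluoro member -12.1 kcal/mol: the bromo member is lower in reaction energy by 2.2 kcal/mol.

The reaction energies at B3LYP-D3(BJ)/def2-TZVP are -9.5 kcal/mol (the bromo member) and -7.3 kcal/mol (the fluoro member); the bromo member's reaction energy is the lower of the two, by 2.2 kcal/mol.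

The fluoro member's reaction energy less the bromo member's equals the energy of an exchange on paper, in which the fluoro member's reaction runs forwards and the bromo member's backwards.

The shifts from B3LYP-D3(BJ)/def2-SVP to B3LYP-D3(BJ)/def2-TZVP are +4.8 kcal/mol (the bromo member) and +4.8 kcal/mol (the fluoro member): the difference stays at +2.2 kcal/mol, the same to the tenth.

For 3,580 pairs from 3,825 reactions of the class, this change of level shifts a reaction energy by 7.7 kcal/mol and the difference within a pair by 0.4 kcal/mol, median sizes; in eight pairs out of ten the difference changes by at most 0.9 kcal/mol; ranking is possible at B3LYP-D3(BJ)/def2-SVP for 2,304 pairs: at B3LYP-D3(BJ)/def2-TZVP the ranking comes out the same in 2,049, opposite in 27, too close to call in 228; this pair is part of that count.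

Given a further pair from this class, the difference at B3LYP-D3(BJ)/def2-SVP serves as the estimate at B3LYP-D3(BJ)/def2-TZVP, to within 0.9 kcal/mol eight times out of ten; of the 2,304 ranked pairs the ranking survives in 2,049; one reaction energy alone shifts by 7.7 kcal/mol in the median, at least double the 0.4 kcal/mol of a difference; the counts compare one setting with the other and give no verdict on either level.

The rule holds exactly here: the difference is the same to the tenth at both settings; and the bromo member keeps the lower reaction energy from B3LYP-D3(BJ)/def2-SVP to B3LYP-D3(BJ)/def2-TZVP.

How often such an estimate holds was counted on some computed cases of the class; for further cases it may hold less often.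

On the same geometries the more reliable ωB97M-V/def2-TZVP gives reaction energies of -18.0 kcal/mol for the bromo member and -16.5 kcal/mol for the fluoro member.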